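`C/[N:3]=[CH:1]/[CH:8]=[C:9](/c1cccc([N+](=O)[O-])c1)[CH3:4]>>C[NH:3]/[CH:1]=[CH:8]\[C:9](c1cccc([N+](=O)[O-])c1)=[CH2:4]`

`C/[N:3]=[CH:1]/[CH:8]=[C:9](/c1ccccc1F)[CH3:4]>>C[NH:3]/[CH:1]=[CH:8]\[C:9](c1ccccc1F)=[CH2:4]`

As drawn, from left to right, either reaction is a [1,5] sigmatropic shift of hydrogen from a methyl group, cis to the imine carbon and facing the lone pair of nitrogen, to the nitrogen of a 1-azadiene, giving a dienamine.

The 3-nitrophenyl member and the 2-fluorophenyl member share every reacting atom. In each reactant a methyl group stands on the imine nitrogen N3, a double bond joins N3 to C1, a single bond joins C1 to C8, and another double bond joins C8 to C9. C9 also carries the methyl carbon C4, which holds H4, and an aromatic ring. In both reactions the H4-N3 bond forms and the H4-C4 bond breaks. Along the chain between these two atoms, C4-C9 rises to a double bond, C8-C1 rises to a double bond, C9-C8 drops to a single bond, and C1-N3 drops to a single bond.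

The one change between the members lies in the aromatic group on C9. In the 3-nitrophenyl member it is a phenyl ring with a nitro group meta to the ring carbon attached to C9. In the 2-fluorophenyl member it is a phenyl ring with a fluorine ortho to that carbon. This group stands on C9, next to C4, the atom that loses H4, and it is bonded to neither N3 nor H4. Each product keeps its ring on C9, which now bears the methylene end C4. In each product N3 carries the former H4 and its methyl group and is joined by a single bond to C1.

At 1.0 kcal/mol or less a gap counts as too close to call; all barriers here come from one level, B3LYP-D3(BJ)/def2-SVP, in the gas phase; the geometries come from B3LYP-D3(BJ)/def2-SVP for both kinds of energy, the harmonic frequencies from the same level; for either member a barrier is the height above the reactant at its lowest located minimum; for the free energies every molecule counts as an ideal gas at 1 atm and 298.15 K.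

In electronic energy one finds a barrier of 24.2 kcal/mol for the 3-nitrophenyl member and of 25.8 kcal/mol for the 2-fluorophenyl member, a gap of 1.6 kcal/mol with the 3-nitrophenyl member as the lower.

For the 3-nitrophenyl member the barrier in free energy is 22.2 kcal/mol, for the 2-fluorophenyl member it is 24.0 kcal/mol: the two lie 1.8 kcal/mol apart, and the 3-nitrophenyl member has the lower barrier.

Going from electronic energy to free energy, the barrier of the 3-nitrophenyl member moves by -2.0 kcal/mol, that of the 2-fluorophenyl member by -1.8 kcal/mol; the 2-fluorophenyl member's barrier less the 3-nitrophenyl member's makes a gap of +1.6 kcal/mol before the change and of +1.8 kcal/mol after, a move of 0.2 kcal/mol.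

Among 163 counted pairs that 135 reactions of the class form, by size, the median move is 1.9 kcal/mol for a barrier and 0.3 kcal/mol for a gap, and eight gaps of ten move by 0.7 kcal/mol or less; of the 91 pairs with a called gap in electronic energy the order is the same in free energy for 83, the other way round for none and too close to call for 8; this pair is one of those counted.

Turning to a further pair of the class, the estimate of the gap in free energy is the gap in electronic energy, to within 0.7 kcal/mol in eight cases of ten; a barrier by itself moves by 1.9 kcal/mol in the median, at least twice as far as a gap (0.3 kcal/mol); these numbers leave aside how near the harmonic treatment comes to the truth.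

For this pair the gap's move is 0.2 kcal/mol: within the 0.7 kcal/mol that covers eight cases of ten; the order of the two holds, with the 3-nitrophenyl member the lower in electronic energy as in free energy.

How often such an estimate holds was counted on some computed cases of the class; for further cases it may hold less often.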